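Start with what hangs on the reacting atoms in `[CH:6]#[N+:3][S-:1].c1coc([C:5]2=[CH:4]CCC2)n1>>c1coc([C@:5]23CCC[C@H:4]2[CH:6]=[N:3][S:1]3)n1`. On the ring partner, C4 and C5 are joined by the ring double bond. C5 carries the oxazole ring and C4 carries one hydrogen. On the small partner, C6 carries one hydrogen and is triple-bonded to N3, and S1 sits on N3. As drawn, from left to right, this step is a 1,3-dipolar cycloaddition of a nitrile sulfide to an alkene. Two new bonds form, C6-C4 and S1-C5. C4-C5 drops to a single bond and C6-N3 drops to a double bond. The drawn product is a five-membered ring of sulfur, nitrogen and three carbons, fused to the cyclopentane, with the oxazole ring on a fusion carbon.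

From these structures the forecaster reasoned that a nitrile sulfide should be an intrinsically reactive dipole. It thought the oxazole ring would lower the empty orbital of the alkene. Against that, bending the linear dipole should cost some energy, and the trisubstituted alkene should be harder to approach. The forecaster judged that these effects would settle at one figure for the barrier. For the overall energy, two sigma bonds replacing two pi bonds should give a strongly negative reaction energy. The forecaster reasoned that the lost conjugation between alkene and oxazole ring would take some of that back.

How high is the climb? To keep the figures straight, barriers are counted from the separated molecules; unless something else is named they are given in electronic energy, in the gas phase, at ωB97M-V/def2-TZVP//B3LYP-D3(BJ)/def2-SVP. The calculation gives an 8.4 kcal/mol barrier in electronic energy above the separated molecules at ωB97M-V/def2-TZVP//B3LYP-D3(BJ)/def2-SVP in the gas phase. The blind forecast of 13.0 kcal/mol for the barrier in electronic energy above the separated molecules at ωB97M-V/def2-TZVP//B3LYP-D3(BJ)/def2-SVP in the gas phase came out 4.6 kcal/mol too high.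

That is one kind of energy among several. Counting zero-point energy gives a 9.5 kcal/mol barrier in electronic energy with zero-point energy above the separated molecules at ωB97M-V/def2-TZVP//B3LYP-D3(BJ)/def2-SVP in the gas phase. Enthalpy gives an 8.8 kcal/mol barrier in enthalpy above the separated molecules at ωB97M-V/def2-TZVP//B3LYP-D3(BJ)/def2-SVP in the gas phase. The next quantity weighs both heat and disorder at a stated temperature on top of the height of the saddle point. This step has a 20.6 kcal/mol barrier in free energy (harmonic, 1 atm) above the separated molecules at ωB97M-V/def2-TZVP//B3LYP-D3(BJ)/def2-SVP in the gas phase. The treatment of the low modes brings a 21.2 kcal/mol barrier in free energy (low modes after Grimme, 1 atm) above the separated molecules at ωB97M-V/def2-TZVP//B3LYP-D3(BJ)/def2-SVP in the gas phase. A change of standard state brings an 18.7 kcal/mol barrier in free energy (harmonic, 1 M) above the separated molecules at ωB97M-V/def2-TZVP//B3LYP-D3(BJ)/def2-SVP in the gas phase and a 19.3 kcal/mol barrier in free energy (low modes after Grimme, 1 M) above the separated molecules at ωB97M-V/def2-TZVP//B3LYP-D3(BJ)/def2-SVP in the gas phase.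

Now the level of theory. On the geometries optimised at B3LYP-D3(BJ)/def2-SVP, the saddle point's and those of the minima on both sides, the barrier in electronic energy above the separated molecules in the gas phase comes to 2.3 kcal/mol at B3LYP-D3(BJ)/def2-SVP, 9.1 kcal/mol at M06-2X/def2-TZVP, 2.0 kcal/mol at PBE0-D3(BJ)/def2-SVP, 4.4 kcal/mol at PBE0-D3(BJ)/def2-TZVP and 8.4 kcal/mol at ωB97M-V/def2-TZVP. Set against the level of the geometry, going from B3LYP-D3(BJ)/def2-SVP to M06-2X/def2-TZVP//B3LYP-D3(BJ)/def2-SVP, in electronic energy in the gas phase, raises the barrier, counted from the separated molecules, by 6.9 kcal/mol. Likewise, going from B3LYP-D3(BJ)/def2-SVP to PBE0-D3(BJ)/def2-SVP//B3LYP-D3(BJ)/def2-SVP, in electronic energy in the gas phase, moves the barrier, counted from the separated molecules, by 0.3 kcal/mol, which counts as about the same. In the same way, going from B3LYP-D3(BJ)/def2-SVP to PBE0-D3(BJ)/def2-TZVP//B3LYP-D3(BJ)/def2-SVP, in electronic energy in the gas phase, raises the barrier, counted from the separated molecules, by 2.1 kcal/mol.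

Solvent comes last. For toluene, going from the gas phase to a conductor-like polarizable continuum model of toluene at B3LYP-D3(BJ)/def2-SVP, in electronic energy, moves the barrier, counted from the separated molecules, by 1.0 kcal/mol, which counts as about the same. The second model of toluene has it that going from the gas phase to the SMD (solvation model based on density) continuum model of toluene at B3LYP-D3(BJ)/def2-SVP, in electronic energy, raises the barrier, counted from the separated molecules, by 1.9 kcal/mol. For acetonitrile, going from the gas phase to a conductor-like polarizable continuum model of acetonitrile at B3LYP-D3(BJ)/def2-SVP, in electronic energy, raises the barrier, counted from the separated molecules, by 1.7 kcal/mol. The second model of acetonitrile has it that going from the gas phase to the SMD (solvation model based on density) continuum model of acetonitrile at B3LYP-D3(BJ)/def2-SVP, in electronic energy, raises the barrier, counted from the separated molecules, by 2.0 kcal/mol.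

Now for where the step leads. The path ends on a reaction energy in electronic energy between the minima at the two ends of the path at ωB97M-V/def2-TZVP//B3LYP-D3(BJ)/def2-SVP in the gas phase that comes to -46.1 kcal/mol. The same path has a reaction energy in electronic energy between the minima at the two ends of the path at B3LYP-D3(BJ)/def2-SVP in the gas phase that comes to -36.6 kcal/mol. The two sides give a reaction energy in electronic energy between the separate, relaxed molecules of the two sides at ωB97M-V/def2-TZVP//B3LYP-D3(BJ)/def2-SVP in the gas phase that comes to -51.4 kcal/mol. The blind forecast of -44.0 kcal/mol for the reaction energy in electronic energy between the separate, relaxed molecules of the two sides at ωB97M-V/def2-TZVP//B3LYP-D3(BJ)/def2-SVP in the gas phase came out 7.4 kcal/mol too high.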